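How high is the barrier when this diazo compound closes its ring, and which number do we call "the barrier"?

Look at the drawing first: `O=[N+]([O-])c1cccc(/[N:9]=[CH:4]/[C:2](C(F)(F)F)=[N+:6]=[N-:8])c1>>O=[N+]([O-])c1cccc(-[n:9]2[n:8][n:6][c:2](C(F)(F)F)[cH:4]2)c1`. N9 bears an aryl ring with a nitro group on it. C4 carries one hydrogen and is double-bonded to N9. Its neighbour C2 bears the trifluoromethyl group and the diazo unit, in which N6 stands on C2 and N8 is the terminal nitrogen. The bond drawn as new is N9-N8. The product has a five-membered ring.

The step drawn here, read from left to right, is a ring closure of an alpha-diazoimine to a 1,2,3-triazole.

The forecaster reasoned that N9 would use its lone pair to attack N8. It reasoned that a rotation about C4-C2 would be enough to bring the two atoms into range. The forecaster expected the nitro group to make N9 a weaker nucleophile and so to raise the barrier somewhat. The forecaster argued that the trifluoromethyl group would stabilise negative character at C2 in the reactant and raise the barrier slightly too. For the energy of the whole step, the forecaster pictured a charge-separated diazo group becoming an aromatic ring with strong new bonds. It concluded that the step would be clearly exothermic.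

Now we need a convention for the numbers. Unless something else is named, barriers are counted from the minimum at the reactant end of the path and given in electronic energy, in the gas phase, at ωB97M-V/def2-TZVP//B3LYP-D3(BJ)/def2-SVP.

Counted that way, the ring closure has an 8.9 kcal/mol barrier in electronic energy above the minimum at the reactant end of the path at ωB97M-V/def2-TZVP//B3LYP-D3(BJ)/def2-SVP in the gas phase. The blind forecast of 12.0 kcal/mol for the barrier in electronic energy above the minimum at the reactant end of the path at ωB97M-V/def2-TZVP//B3LYP-D3(BJ)/def2-SVP in the gas phase was 3.1 kcal/mol too high.

Next, hold the structures still and change only the method. Keeping the structures of the saddle point and of the minima on both sides as B3LYP-D3(BJ)/def2-SVP gave them, the barrier in electronic energy above the minimum at the reactant end of the path in the gas phase is 6.3 kcal/mol at B3LYP-D3(BJ)/def2-SVP, 6.2 kcal/mol at B3LYP-D3(BJ)/6-31G(d), 9.3 kcal/mol at ωB97X-D/def2-TZVP and 8.9 kcal/mol at ωB97M-V/def2-TZVP.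

Two comparisons with the method that supplied the geometries are worth making. The first keeps the functional and changes the basis set. With B3LYP-D3(BJ)/def2-SVP as the reference, B3LYP-D3(BJ)/6-31G(d)//B3LYP-D3(BJ)/def2-SVP moves the barrier, counted from the minimum at the reactant end of the path, by no more than 0.1 kcal/mol, in electronic energy in the gas phase: the two values count as about the same. The second changes both the functional and the basis set. With B3LYP-D3(BJ)/def2-SVP as the reference, ωB97X-D/def2-TZVP//B3LYP-D3(BJ)/def2-SVP gives a barrier, counted from the minimum at the reactant end of the path, that is 3.0 kcal/mol higher, in electronic energy in the gas phase.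

That leaves the destination of the step, the triazole `O=[N+]([O-])c1cccc(-n2cc(C(F)(F)F)nn2)c1`. The step has a -18.2 kcal/mol reaction energy in electronic energy between the minima at the two ends of the path at B3LYP-D3(BJ)/def2-SVP in the gas phase. It also has a -22.3 kcal/mol reaction energy in electronic energy between the minima at the two ends of the path at ωB97M-V/def2-TZVP//B3LYP-D3(BJ)/def2-SVP in the gas phase. The blind forecast of -28.0 kcal/mol for the reaction energy in electronic energy between the minima at the two ends of the path at ωB97M-V/def2-TZVP//B3LYP-D3(BJ)/def2-SVP in the gas phase was 5.7 kcal/mol too low.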